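How high is the barrier of this step, and which of its numbers do I quote?

Take the drawing first: `COC(=O)[C:3](S(C)(=O)=O)=[N+:5]=[N-:1].C1[CH:6]=[CH:4]1>>COC(=O)[C@:3]1(S(C)(=O)=O)[N:5]=[N:1][C@@H:4]2C[C@H:6]12`. C3 carries an ester group and a methylsulfonyl group, and it is bound to N5, which is bound to the end nitrogen N1. C4 and C6 are the two doubly bonded carbons of a three-membered ring, and a methylene group is the third corner of that ring. Two bonds form, C3-C6 and N1-C4, and a ring of five atoms closes on the three-membered ring. C3-N5 drops to a single bond, as does C6-C4.

The step drawn here, read from left to right, is a 1,3-dipolar cycloaddition of a diazo compound to an alkene.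

Now to what one would expect from these structures before any energy is known. The forecaster reasoned that the ester and methylsulfonyl groups would pull electron density from C3. It thought the bent double bond of the ring would have a high-lying filled orbital. It expected donation from that orbital into the diazo partner to carry the interaction. The forecaster reasoned as well that this double bond was already bent toward its shape in the product. It concluded that the barrier should be low. The forecaster reasoned that two pi bonds becoming two sigma bonds would make the reaction strongly downhill. It expected a further gain as C4 and C6 became saturated. It expected the ester and methylsulfonyl groups to trim that gain slightly as C3 became quaternary. It expected a strongly exothermic step overall.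

Here, energies are given in electronic energy at ωB97M-V/def2-TZVP//B3LYP-D3(BJ)/def2-SVP in the gas phase and a barrier is counted from the separated molecules, unless something else is named. The bare count comes to a barrier of 12.7 kcal/mol at ωB97M-V/def2-TZVP//B3LYP-D3(BJ)/def2-SVP in the gas phase, in electronic energy, above the separated molecules. The blind forecast of 9.0 kcal/mol for the barrier in electronic energy above the separated molecules at ωB97M-V/def2-TZVP//B3LYP-D3(BJ)/def2-SVP in the gas phase lies 3.7 kcal/mol under the calculated value.

That is one number for the saddle point, and the same saddle point carries others. Next comes a barrier of 13.8 kcal/mol at ωB97M-V/def2-TZVP//B3LYP-D3(BJ)/def2-SVP in the gas phase, in electronic energy with zero-point energy, above the separated molecules. The enthalpy of activation is the heat content of the transition state minus that of the separated molecules at constant pressure. The step then has a barrier of 13.1 kcal/mol at ωB97M-V/def2-TZVP//B3LYP-D3(BJ)/def2-SVP in the gas phase, in enthalpy, above the separated molecules. The barrier, counted from the separated molecules, moves by 0.4 kcal/mol when enthalpy takes the place of electronic energy at B3LYP-D3(BJ)/def2-SVP in the gas phase: the two values count as about the same.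

Free energy is the next kind to place. Here the saddle point has a barrier of 26.2 kcal/mol at ωB97M-V/def2-TZVP//B3LYP-D3(BJ)/def2-SVP in the gas phase, in free energy (harmonic, 1 atm), above the separated molecules. The barrier, counted from the separated molecules, rises by 13.5 kcal/mol when free energy (harmonic, 1 atm) takes the place of electronic energy at B3LYP-D3(BJ)/def2-SVP in the gas phase. Treating the low modes after Grimme gives a barrier of 26.4 kcal/mol at ωB97M-V/def2-TZVP//B3LYP-D3(BJ)/def2-SVP in the gas phase, in free energy (low modes after Grimme, 1 atm), above the separated molecules. A change of standard state gives a barrier of 24.3 kcal/mol at ωB97M-V/def2-TZVP//B3LYP-D3(BJ)/def2-SVP in the gas phase, in free energy (harmonic, 1 M), above the separated molecules. The same change with the Grimme treatment gives a barrier of 24.5 kcal/mol at ωB97M-V/def2-TZVP//B3LYP-D3(BJ)/def2-SVP in the gas phase, in free energy (low modes after Grimme, 1 M), above the separated molecules.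

Now for where the step leads. The path ends with a -53.5 kcal/mol reaction energy at ωB97M-V/def2-TZVP//B3LYP-D3(BJ)/def2-SVP in the gas phase, in electronic energy, between the minima at the two ends of the path. The same two minima show a -48.6 kcal/mol reaction energy at B3LYP-D3(BJ)/def2-SVP in the gas phase, in electronic energy, between the minima at the two ends of the path. The separated molecules show a -58.9 kcal/mol reaction energy at ωB97M-V/def2-TZVP//B3LYP-D3(BJ)/def2-SVP in the gas phase, in electronic energy, between the separate, relaxed molecules of the two sides. On the reaction energy: the blind forecast of -52.0 kcal/mol for the reaction energy in electronic energy between the separate, relaxed molecules of the two sides at ωB97M-V/def2-TZVP//B3LYP-D3(BJ)/def2-SVP in the gas phase lies 6.9 kcal/mol over the calculated value.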